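`C[N+:3]([B-:9](F)(F)[CH2:7][C:8](c1ccc(F)cc1)=[CH2:1])=[CH2:5]`

A: C1-C5 has to be made and C7-B9 has to be broken in `C[N+:3]([B-:9](F)(F)[CH2:7][C:8](c1ccc(F)cc1)=[CH2:1])=[CH2:5]>>C[N:3]([B:9](F)F)[CH2:5][CH2:1][C:8](c1ccc(F)cc1)=[CH2:7]`. As drawn, from left to right, this step is a transfer of the allyl group from boron to the imine carbon within the adduct of an allylborane with an imine, over a ring of six, giving an aminoborane.

B: What else changes in the drawing?

A: N3-C5 drops to a single bond. C1-C8 drops to a single bond as well, and C8-C7 rises to a double bond. In the reactant N3 bears a formal plus charge and B9 a formal minus charge, and in the product both atoms are neutral. The two fluorines stay on B9, the methyl group stays on N3, and the fluorophenyl group stays on C8.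

B: Which atoms make up the ring?

A: At the saddle point the reacting atoms C1, C8, C7, B9, N3 and C5 form a ring of six atoms, in the shape of a boat.

B: Where was that saddle point located?

A: It was optimised at B3LYP-D3(BJ)/def2-SVP in the gas phase, along with the minima on both sides. Every other level here is a single point on those geometries.

B: Then I have three questions. How high is the barrier at the level of the optimisation? What does each of the other levels give? And how far does each one stand from that starting value?

A: Energies are given in electronic energy at B3LYP-D3(BJ)/def2-SVP in the gas phase and a barrier is counted from the reactant at its lowest located minimum, unless something else is named. For the step as drawn, the calculation arrives at a barrier that comes to 11.3 kcal/mol in electronic energy above the reactant at its lowest located minimum at B3LYP-D3(BJ)/def2-SVP in the gas phase.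

B: And B3LYP/def2-SVP?

A: That single point yields a barrier that comes to 12.1 kcal/mol in electronic energy above the reactant at its lowest located minimum at B3LYP/def2-SVP//B3LYP-D3(BJ)/def2-SVP in the gas phase.

B: And the next two single points?

A: One single point returns a barrier that comes to 15.6 kcal/mol in electronic energy above the reactant at its lowest located minimum at M06-2X/6-311+G(d,p)//B3LYP-D3(BJ)/def2-SVP in the gas phase. The other one returns a barrier that comes to 15.4 kcal/mol in electronic energy above the reactant at its lowest located minimum at M06-2X/def2-TZVP//B3LYP-D3(BJ)/def2-SVP in the gas phase.

B: What remains?

A: The last single point brings a barrier that comes to 16.1 kcal/mol in electronic energy above the reactant at its lowest located minimum at ωB97M-V/def2-TZVP//B3LYP-D3(BJ)/def2-SVP in the gas phase.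

B: What about the two ends of the step, taken in the same sequence?

A: The optimisation level has a reaction energy of -24.8 kcal/mol in electronic energy between the reactant and the product, each at its lowest located minimum at B3LYP-D3(BJ)/def2-SVP in the gas phase. Next comes a reaction energy of -24.3 kcal/mol in electronic energy between the reactant and the product, each at its lowest located minimum at B3LYP/def2-SVP//B3LYP-D3(BJ)/def2-SVP in the gas phase. The following single point has a reaction energy of -23.4 kcal/mol in electronic energy between the reactant and the product, each at its lowest located minimum at M06-2X/6-311+G(d,p)//B3LYP-D3(BJ)/def2-SVP in the gas phase. After it stands a reaction energy of -24.7 kcal/mol in electronic energy between the reactant and the product, each at its lowest located minimum at M06-2X/def2-TZVP//B3LYP-D3(BJ)/def2-SVP in the gas phase. The sequence closes with a reaction energy of -24.3 kcal/mol in electronic energy between the reactant and the product, each at its lowest located minimum at ωB97M-V/def2-TZVP//B3LYP-D3(BJ)/def2-SVP in the gas phase.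

B: Back to the barrier, then. How far does each single point stand from the level of the optimisation?

A: Going from B3LYP-D3(BJ)/def2-SVP to B3LYP/def2-SVP//B3LYP-D3(BJ)/def2-SVP, in electronic energy in the gas phase, moves the barrier, counted from the reactant at its lowest located minimum, by 0.8 kcal/mol: the two values count as about the same.

B: And for M06-2X/6-311+G(d,p)?

A: Going from B3LYP-D3(BJ)/def2-SVP to M06-2X/6-311+G(d,p)//B3LYP-D3(BJ)/def2-SVP, in electronic energy in the gas phase, raises the barrier, counted from the reactant at its lowest located minimum, by 4.3 kcal/mol.

B: And for M06-2X/def2-TZVP?

A: Going from B3LYP-D3(BJ)/def2-SVP to M06-2X/def2-TZVP//B3LYP-D3(BJ)/def2-SVP, in electronic energy in the gas phase, raises the barrier, counted from the reactant at its lowest located minimum, by 4.1 kcal/mol.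

B: And for ωB97M-V/def2-TZVP?

A: Going from B3LYP-D3(BJ)/def2-SVP to ωB97M-V/def2-TZVP//B3LYP-D3(BJ)/def2-SVP, in electronic energy in the gas phase, raises the barrier, counted from the reactant at its lowest located minimum, by 4.8 kcal/mol.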